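I start with what stays the same on both sides of the step: every bond, the chlorophenyl group, the distant piperazine ring. Here is the molecule.

`OC[C:1](=[O:6])[N:7]1[CH2:4][CH2:10][N:2]([C:8](N2CCN(c3ccc(Cl)cc3)CC2)=[O:5])[CH2:3][CH2:9]1`

I read the moving part off the labels: C9-C3-N2-C10-C4-N7. The motion is a piperazine ring leaving its chair. N7 carries the hydroxyacetyl group through C1, and N2 carries the urea carbonyl C8. The source of geometries and energies is the neural network potential OrbMol v2. I set down the blind forecast first, made from the drawing alone.

The forecaster saw N2 and N7 both tied to carbonyl groups and judged both nitrogens nearly flat, which made the ring a flattened chair with no true axial sites to relieve. Leaving the chair, the forecaster reasoned, mainly meant twisting the bridges C3-C9 and C4-C10 towards eclipsing, and the soft torsions around the flat nitrogens put that cost below the cyclohexane value. The forecaster then added a little on top of pure torsional strain, because the amide and urea conjugation resisted pyramidalisation and twisting on the way up. The product was pictured as a twist-boat well above the chair, its strain partly offset by kept conjugation and by eased pressure between the ring methylenes and the carbonyl substituents. The urea seemed somewhat twisted by its neighbouring piperazine, which left N2 more pliable than N7 and helped a little. The hydroxyl hydrogen bond to O6 looked local and present at both ends, and the chlorophenyl piperazine looked like a spectator.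

Now I walk the calculated path. From the chair the ring goes over to a boat-like form. The sum of the three bond angles at N2 reads 346° at the top, against about 345° in the chair and about 355° in the boat-like form. The tilt about C1-N7, counted from flat, is about 5° at the top. At the top the twist about N2-C8 (zero when flat) comes to about 45°. Numbers mean electronic energy, gas phase, with barriers from the starting minimum. I find a barrier of 7.2 kcal/mol. Only one starting conformer was followed. The step ends 4.1 kcal/mol above its start. I also count 3.1 kcal/mol for the reverse step. The potential learned to reproduce ωB97M-V/def2-TZVPD energies and forces. I hold the forecast against these numbers. For the barrier the guess was 9.5 kcal/mol, 2.3 kcal/mol too high. The opposite chair lies beyond this step and was left out. I turn to the end of the step. The forecast of 4.5 kcal/mol for end minus start was 0.4 kcal/mol too high.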